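`CO[B:7](OC)[C@H:1]1[CH:4]=[CH:3][CH:8]=[C:2]1c1ccncc1>>CO[B:7](OC)[C@@:2]1(c2ccncc2)[CH:1]=[CH:4][CH:3]=[CH:8]1`

`CO[B:7](OC)[C@@H:1]1[CH:4]=[CH:3][CH:8]=[C:2]1F>>CO[B:7](OC)[C@:2]1(F)[CH:1]=[CH:4][CH:3]=[CH:8]1`

Read from left to right, both reactions drawn here are of one class: each is a [1,5]-sigmatropic shift of a boryl group around a cyclopentadiene ring.

What stays the same in the 4-pyridyl member and the fluoro member is the frame: a cyclopentadiene, a five-membered carbon ring with two double bonds and one saturated carbon. That saturated carbon is C1, and it carries a hydrogen and the boron atom B7, which has two methoxy groups on it. Going round the ring from C1, the drawing has C4 double-bonded to C3, then C8 double-bonded to C2, and C2 closes back to C1.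

The change is the same in both members. The B7-C2 bond forms and the B7-C1 bond breaks, so boron passes from C1 to the neighbouring ring carbon. The double bonds shift with it: C1-C4 rises to a double bond, C8-C3 rises to a double bond, C2-C8 drops to a single bond and C3-C4 drops to a single bond.

The one group that differs sits on C2: a 4-pyridyl group in the 4-pyridyl member, a fluorine atom in the fluoro member. C2 is the atom where the new bond to boron forms, and it stands next to C1, the atom that boron leaves. Each product is again a cyclopentadiene, now with C2 as its saturated carbon, carrying both boron and the group, while C1 is a doubly bonded ring carbon that keeps its hydrogen.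

Electronic energy and the gas phase apply to every barrier here; the two barriers have the same kind of zero: the reactant at its lowest located minimum; at 1.0 kcal/mol or less a gap counts as too close to call; both levels use one set of geometries, optimised at B3LYP-D3(BJ)/def2-SVP. At M06-2X/def2-TZVP the calculation gives 19.5 kcal/mol for the 4-pyridyl member and 21.1 kcal/mol for the fluoro member: the 4-pyridyl member has the lower barrier, by 1.6 kcal/mol. At ωB97M-V/def2-TZVP, the 4-pyridyl member has a barrier of 20.2 kcal/mol and the fluoro member one of 22.4 kcal/mol; the gap is 2.2 kcal/mol, and the lower barrier is the 4-pyridyl member's. Set against M06-2X/def2-TZVP, ωB97M-V/def2-TZVP moves the 4-pyridyl member's barrier by +0.7 kcal/mol and the fluoro member's by +1.3 kcal/mol; with its sign, as the fluoro member's barrier less the 4-pyridyl member's, the gap reads +1.6 kcal/mol and then +2.2 kcal/mol: a move of 0.6 kcal/mol. Across 71 counted pairs of 53 reactions in this class, 0.8 kcal/mol is the median size of a barrier's move and 0.2 kcal/mol that of a gap's; eight of ten gaps move by 0.3 kcal/mol or less; of the 37 pairs whose gap is called at M06-2X/def2-TZVP, the order at ωB97M-V/def2-TZVP is the same in 33, the reverse in none and too close to call in 4; the count takes in this pair too. When a further pair of the class is taken up, the estimate of the gap at ωB97M-V/def2-TZVP is the gap at M06-2X/def2-TZVP, to within 0.3 kcal/mol in eight cases of ten; the barriers themselves move at least twice as far: 0.8 kcal/mol in the median against 0.2 kcal/mol; the 0.3 kcal/mol comes from the spread of the gaps' moves and says nothing of the error of either level. The gap of this pair moves by 0.6 kcal/mol, which lies beyond the 0.3 kcal/mol that covers eight cases of ten; the 4-pyridyl member has the lower barrier at M06-2X/def2-TZVP and at ωB97M-V/def2-TZVP alike: the order holds.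

How often such an estimate holds was counted on some computed cases of the class; for further cases it may hold less often.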